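`CC1(N)C[N:3]=[CH:5]1.C[CH:4]=[CH2:6]`

Study notes on this step, groups at the reacting atoms as drawn: next to C5 sits a ring carbon bearing a methyl group and an amino group, and C4 bears a methyl group of its own, in `CC1(N)C[N:3]=[CH:5]1.C[CH:4]=[CH2:6]>>CC1(N)C[N:3]2[CH:5]1[CH2:6][CH:4]2C`.

What changes in this step is this: a carbon-carbon bond forms, a carbon-nitrogen bond forms, a carbon-carbon double bond becomes a single bond and a carbon-nitrogen double bond becomes a single bond; the class of this step holds steps that start from two molecules, taken from a public data set and computed anew, that share one pattern of such changes with it. The class takes in which changing bonds share an atom and leaves out all else in a structure; in size the members go up to 10 non-hydrogen atoms.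

The ring partner, `CC1(N)[CH:5]=[N:3]C1`, is a cyclic imine: a four-membered ring made of N3, C5, the substituted carbon and one methylene. N3 is doubly bonded to C5, singly bonded to that methylene, and carries no hydrogen. C5 carries one hydrogen. The other partner, `[CH2:6]=[CH:4]C`, is propene, with C4 as its inner alkene carbon, bearing one hydrogen, and C6 as its methylene end. C6 joins C5 as the new bond C5-C6 forms. C4 joins N3 as the new bond C4-N3 forms. C4-C6 drops to a single bond, and C5-N3 drops to a single bond. The product, `C[CH:4]1[CH2:6][CH:5]2[N:3]1CC2(C)N`, has a new four-membered ring of N3, C5, C6 and C4, and this ring shares the C5-N3 bond with the original ring. N3 now bears three carbons, C5 bears C6 in addition to its hydrogen, and C4 bears N3 beside its methyl group.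

Barriers from the separated molecules, in electronic energy, in the gas phase, on geometries optimised at B3LYP-D3(BJ)/def2-SVP. Between B3LYP-D3(BJ)/def2-SVP and ωB97M-V/def2-TZVP this step's barrier moves by +3.5 kcal/mol: from 61.1 kcal/mol to 64.6 kcal/mol. Eight of ten of the 85 steps of its class computed alike show a move between +1.2 kcal/mol and +4.6 kcal/mol, with a median of +2.7 kcal/mol: this step lies inside that span. For a next step computed alike expect the barrier at ωB97M-V/def2-TZVP within 1.9 kcal/mol of its barrier at B3LYP-D3(BJ)/def2-SVP plus the class's median: eight of ten or more of the counted steps lay inside. Taken as it is, this step's barrier at B3LYP-D3(BJ)/def2-SVP misses the one at ωB97M-V/def2-TZVP by 3.5 kcal/mol; the sum with the median, 63.8 kcal/mol, is 0.8 kcal/mol off, within the allowance. The 85 steps counted include this step.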